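One change between the two structures: the 3-chlorophenyl group of `C#CC(C)(C)c1cccc(Cl)c1` is swapped for the ethoxy group of `C#CC(C)(C)OCC`, and everything else stays put. Both alkynes take up the same reagent, `CSO`. For the 3-chlorophenyl member the step is drawn as `CC(C)(c1cccc(Cl)c1)[C:3]#[CH:9].C[S:7][OH:1]>>CC(C)(c1cccc(Cl)c1)/[CH:3]=[CH:9]/[S@:7](C)=[O:1]`. Reading the labels: H1 moves from O1 to C3, and S7 bonds to C9. O1-H1 breaks, while C3-H1 and C9-S7 form in the same step, O1-S7 goes from single to double, and C3-C9 is drawn triple on the left and double on the right. The ethoxy member carries the same labels on the same atoms.

Where does the swapped group sit? On the carbon that also holds the two methyl groups, and that carbon is bonded to C3. The change touches no atom that gains or loses a bond: it stands one carbon away from C3. C9 is bonded to C3 on the other side.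

Open questions for later me. How far does the barrier move when the group is swapped? Does anything shift at C3-H1, the new bond next to the changed carbon? At O1-H1, which hands over that same hydrogen? At C9-S7, on the terminal carbon? Where does the step end in each member?

Energy convention: unless something else is named, barriers are counted from the separated molecules and given in electronic energy, in the gas phase, at ωB97M-V/def2-TZVP//B3LYP-D3(BJ)/def2-SVP. From the 3-chlorophenyl member to the ethoxy member the barrier in electronic energy above the separated molecules at ωB97M-V/def2-TZVP//B3LYP-D3(BJ)/def2-SVP in the gas phase goes down by 1.7 kcal/mol, from 14.7 kcal/mol to 13.0 kcal/mol.

Now the transition state of each member, one bond at a time. For anything on how far a bond has come, the bond orders are of Wiberg's kind, in the IAO basis, at B3LYP-D3(BJ)/def2-SVP. Start at C3, the reacting atom bonded to the carbon that holds the group, and look at the length of C3-H1 and the share of its change in bond order. Then O1-H1, which gives up that hydrogen, and C9-S7 at the terminal carbon get that look too. The two members are about the same in the C3-H1 distance, the C9-S7 distance, the O1-H1 distance, the share of its change in bond order that C3-H1 has made, the share of its change in bond order that C9-S7 has made and the share of its change in bond order that O1-H1 has made, all at the transition state.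

And inside each member, how do the bonds stand against one another? O1-H1 and C3-H1 are about equally far along at the transition state of the 3-chlorophenyl member. At the transition state of the ethoxy member, C9-S7 is further along than O1-H1. As for the place of the saddle point on the path, the transition state is early in both members.

Where does the step end? The 3-chlorophenyl member comes to a reaction energy for the 3-chlorophenyl member of -31.3 kcal/mol in electronic energy between the separate, relaxed molecules of the two sides at ωB97M-V/def2-TZVP//B3LYP-D3(BJ)/def2-SVP in the gas phase. The ethoxy member shows a reaction energy for the ethoxy member of -32.3 kcal/mol in electronic energy between the separate, relaxed molecules of the two sides at ωB97M-V/def2-TZVP//B3LYP-D3(BJ)/def2-SVP in the gas phase.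

Last, for the pair once more, the barrier in electronic energy above the separated molecules at B3LYP-D3(BJ)/def2-SVP in the gas phase for the 3-chlorophenyl member, 8.5 kcal/mol, is higher than that for the ethoxy member, 6.9 kcal/mol.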